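We begin with the ring in which the bonds change, and to count its atoms we write the whole step on the board: `CC(C)[N:4]=[N+:9]=[N-:6].CC[C:5](C)=[CH2:2]>>CC[C@@:5]1(C)[N:6]=[N:9][N:4](C(C)C)[CH2:2]1`. At the saddle point the reacting atoms form a ring of five atoms: N4, N9, N6, C5 and C2. The step drawn here, read from left to right, is a 1,3-dipolar cycloaddition of an azide to an alkene.

Let us read the two sides slowly. On the left, the isopropyl group stands on N4, the middle atom N9 carries the formal positive charge, and the end atom N6 carries the formal negative charge. In the alkene, C2 is a methylene end, and C5 bears a methyl and an ethyl group. On the right, both formal charges are gone and the ring is closed. Two bonds form, N4-C2 and N6-C5. C2-C5 drops to a single bond, and N4-N9 drops to a single bond as well.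

The saddle point and the minima on both sides were optimised at B3LYP-D3(BJ)/def2-SVP, and every other level on our list is a single point on those structures. Three questions stay open. How high is the saddle point above the two molecules? How far do the barriers differ from level to level? And what energy lies between the two sides?

Energies are given in electronic energy at B3LYP-D3(BJ)/def2-SVP in the gas phase and a barrier is counted from the separated molecules, unless something else is named. The calculation gives a barrier that comes to 15.5 kcal/mol in electronic energy above the separated molecules at B3LYP-D3(BJ)/def2-SVP in the gas phase. Next to it on the board goes a barrier that comes to 14.3 kcal/mol in electronic energy above the separated molecules at B3LYP-D3(BJ)/6-31G(d)//B3LYP-D3(BJ)/def2-SVP in the gas phase. The next name on our list brings a barrier that comes to 19.2 kcal/mol in electronic energy above the separated molecules at PBE0-D3(BJ)/def2-TZVP//B3LYP-D3(BJ)/def2-SVP in the gas phase. Then we write down a barrier that comes to 18.8 kcal/mol in electronic energy above the separated molecules at M06-2X/6-31G(d)//B3LYP-D3(BJ)/def2-SVP in the gas phase. Two entries remain, and the first of them is a barrier that comes to 19.4 kcal/mol in electronic energy above the separated molecules at ωB97X-D/def2-SVP//B3LYP-D3(BJ)/def2-SVP in the gas phase. The last entry on the board is a barrier that comes to 20.8 kcal/mol in electronic energy above the separated molecules at ωB97X-D/6-311+G(d,p)//B3LYP-D3(BJ)/def2-SVP in the gas phase.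

Now the other end of the path, the product against the two reactants. We start a second column with a -28.0 kcal/mol reaction energy in electronic energy between the separate, relaxed molecules of the two sides at B3LYP-D3(BJ)/def2-SVP in the gas phase. Its neighbour is a -29.3 kcal/mol reaction energy in electronic energy between the separate, relaxed molecules of the two sides at B3LYP-D3(BJ)/6-31G(d)//B3LYP-D3(BJ)/def2-SVP in the gas phase. Then comes a -30.1 kcal/mol reaction energy in electronic energy between the separate, relaxed molecules of the two sides at PBE0-D3(BJ)/def2-TZVP//B3LYP-D3(BJ)/def2-SVP in the gas phase. The next line holds a -35.4 kcal/mol reaction energy in electronic energy between the separate, relaxed molecules of the two sides at M06-2X/6-31G(d)//B3LYP-D3(BJ)/def2-SVP in the gas phase. The column closes with a -35.4 kcal/mol reaction energy in electronic energy between the separate, relaxed molecules of the two sides at ωB97X-D/def2-SVP//B3LYP-D3(BJ)/def2-SVP in the gas phase and a -32.2 kcal/mol reaction energy in electronic energy between the separate, relaxed molecules of the two sides at ωB97X-D/6-311+G(d,p)//B3LYP-D3(BJ)/def2-SVP in the gas phase.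

We return to the barriers. By how much does each single point differ from the barrier at the level of the geometry? We take the entries in the same order. As for the first entry, with B3LYP-D3(BJ)/def2-SVP as the reference, B3LYP-D3(BJ)/6-31G(d)//B3LYP-D3(BJ)/def2-SVP gives a barrier, counted from the separated molecules, that is 1.2 kcal/mol lower, in electronic energy in the gas phase. Turning to the next entry, with B3LYP-D3(BJ)/def2-SVP as the reference, PBE0-D3(BJ)/def2-TZVP//B3LYP-D3(BJ)/def2-SVP gives a barrier, counted from the separated molecules, that is 3.7 kcal/mol higher, in electronic energy in the gas phase. For the third entry, with B3LYP-D3(BJ)/def2-SVP as the reference, M06-2X/6-31G(d)//B3LYP-D3(BJ)/def2-SVP gives a barrier, counted from the separated molecules, that is 3.3 kcal/mol higher, in electronic energy in the gas phase. We mark the fourth entry, and with B3LYP-D3(BJ)/def2-SVP as the reference, ωB97X-D/def2-SVP//B3LYP-D3(BJ)/def2-SVP gives a barrier, counted from the separated molecules, that is 3.9 kcal/mol higher, in electronic energy in the gas phase. Finally, with B3LYP-D3(BJ)/def2-SVP as the reference, ωB97X-D/6-311+G(d,p)//B3LYP-D3(BJ)/def2-SVP gives a barrier, counted from the separated molecules, that is 5.3 kcal/mol higher, in electronic energy in the gas phase.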